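`C/[CH:4]=[N:7]\N.C[NH:5][CH:9]=O`

C4-C9 and N5-N7 have to be made and N5-C9 has to be broken in `C/[CH:4]=[N:7]\N.C[NH:5][CH:9]=O>>C[CH:4]([N:7](N)[NH:5]C)[CH:9]=O`: how far does the barrier of this step differ between two kinds of calculation, does the step go with its class, and what is there to allow for on a next step of that class? This step is classed by the bonds that change in it: a carbon-carbon bond forms, a nitrogen-nitrogen bond forms, a carbon-nitrogen bond breaks and a carbon-nitrogen double bond becomes a single bond; the other members are steps that start from two molecules, taken from a public data set and computed anew, that share this pattern. Membership goes by the changing bonds and by which of them share an atom, not by what else the molecules bear; the largest member has 10 non-hydrogen atoms. One molecule is a hydrazone: C4 carries a methyl group and a hydrogen and is double-bonded to N7, and N7 bears an amino group. The other is a formamide: C9 carries a hydrogen and a doubly bonded oxygen and is singly bonded to N5, and N5 bears a methyl group and a hydrogen. Both molecules are neutral open chains as drawn. N5-C9 breaks, and its two atoms end up on the two ends of C4-N7: C9 on C4, N5 on N7. C4-N7 drops to a single bond. At the saddle point, C4, N7, N5 and C9 form a ring of four atoms. New in the product are C4-C9 and N5-N7: C4 now bears a formyl group beside its methyl group and hydrogen, and N7 stands in a chain of three nitrogen atoms, between N5 and the amino nitrogen. Electronic energies in the gas phase, barriers from the separated molecules; both levels on geometries from B3LYP-D3(BJ)/def2-SVP. This step's barrier reads 65.6 kcal/mol at B3LYP/def2-SVP and 58.6 kcal/mol at B3LYP-D3(BJ)/def2-SVP, a move by -7.0 kcal/mol. In its class, 44 steps computed alike, the same change comes to -6.6 kcal/mol in the median and to between -7.7 kcal/mol and -5.5 kcal/mol in eight of ten: this step lies inside that span. The barrier at B3LYP-D3(BJ)/def2-SVP of a next step computed alike is estimated by its barrier at B3LYP/def2-SVP with the class's median added, give or take 1.1 kcal/mol: of the steps counted, eight of ten or more bear that out. This step's own barriers, 65.6 kcal/mol at B3LYP/def2-SVP and 58.6 kcal/mol at B3LYP-D3(BJ)/def2-SVP, differ by 7.0 kcal/mol; the sum with the median, 59.0 kcal/mol, is 0.4 kcal/mol off, within the allowance. This step belongs to the 44 steps counted.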